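Student: Which bonds have to be made and broken in `C[S@@:6](=[O:5])[CH2:4][CH2:2]C=O>>C[S:6][OH:5].O=C[CH:2]=[CH2:4]`?

Tutor: H2-O5 has to be made, and H2-C2 and C4-S6 have to be broken. As drawn, from left to right, this step is a sulfoxide syn elimination.

Start with the reactant, `C[S@@:6](=[O:5])[CH2:4][CH2:2]C=O`, and read it along its chain. At one end stands a methyl group on S6. S6 also carries O5 through a double bond, its third bond runs to C4, and the drawing fixes the configuration at sulfur. C4 is a methylene group whose other neighbour is C2. C2 is a methylene group as well: one of its two hydrogens is H2, and its remaining bond goes to the carbon of the aldehyde group, which ends the chain. No ring is drawn anywhere in this molecule.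

Now look at which atoms the three bonds touch. O5, on sulfur, receives H2, which starts out on C2. S6 separates from C4. C2 gives up H2 and C4 gives up S6, and these two carbons are neighbours. The methyl group and the aldehyde group stand on no bond of the list, and each is drawn the same on both sides.

Two molecules result. One is `C[S:6][OH:5]`, where S6 holds the methyl group and a single bond to O5, and O5 now bears the former H2. The other is `[CH2:4]=[CH:2]C=O`, where C2-C4 rises to a double bond, C2 stays joined to the aldehyde group, and C4 is a methylene end.

Both barriers count from the reactant at its lowest located minimum, at B3LYP-D3(BJ)/def2-SVP in the gas phase, with geometries and harmonic frequencies of that level; in this class one molecule passes through the saddle point. Vibrations keep half a quantum each even at absolute zero: the zero-point energy; its change on the way to the saddle point goes into the barrier. 13.7 kcal/mol in electronic energy, 10.9 kcal/mol with zero-point energy: a correction of -2.8 kcal/mol. 66 reactions of the class are counted: their median correction is -4.0 kcal/mol, and four of five run from -4.3 kcal/mol to -3.6 kcal/mol. Among these reactions a correction of -4.0 kcal/mol brought the electronic barrier to the one with zero-point energy, within a margin of 0.4 kcal/mol, in at least four cases in five. Here: 9.7 kcal/mol with the median correction, 10.9 kcal/mol by the calculation: 1.2 kcal/mol apart, outside the margin. A basis as small as def2-SVP describes oxidised sulfur poorly. This step's electronic barrier is better taken from ωB97M-V/def2-TZVP, which on the same geometries gives 22.2 kcal/mol.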